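The bonds to be made and broken in `C[CH2:3][OH:1].COCC(C)(C)[CH:5]=[O:8]>>C[CH:3]=[O:1].COCC(C)(C)[CH2:5][OH:8]` are these: H3-C5 and H1-O8 form, while H3-C3 and O1-H1 break. As drawn, from left to right, this step is an uncatalysed transfer of two hydrogens from an alcohol to a carbonyl group. The alcohol is ethanol, `C[CH2:3][OH:1]`: C3 carries a methyl group, O1, H3 and one further hydrogen, and H1 is bonded to O1. The carbonyl partner is the aldehyde `COCC(C)(C)[CH:5]=[O:8]`: C5 carries O8, one hydrogen and a carbon that bears two methyl groups and a methoxymethyl group. H3 passes from C3 to C5, and H1 passes from O1 to O8. C3-O1 rises to a double bond, giving acetaldehyde, `C[CH:3]=[O:1]`, in which C3 carries a methyl group and one hydrogen. C5-O8 drops to a single bond, giving the alcohol `COCC(C)(C)[CH2:5][OH:8]`, in which C5 carries two hydrogens and O8 carries the former H1. O1 starts as the hydroxyl oxygen of an alcohol and ends as the carbonyl oxygen of an aldehyde, and O8 makes the opposite change. No species on either side carries a formal charge. Barriers are heights above the separated molecules; every barrier here is an electronic energy at B3LYP-D3(BJ)/def2-SVP; the geometries are those optimised in the gas phase, and a solvent model enters by single-point energies on them. The barrier of this step is 16.0 kcal/mol in the gas phase, 17.6 kcal/mol in a conductor-like polarizable continuum model of toluene: a change of +1.6 kcal/mol. With 249 steps of this class counted, eight of ten shifts lie from +1.0 kcal/mol to +1.7 kcal/mol, around a median of +1.4 kcal/mol; this step is one of the counted; it lies within that span. With a further step of the class in view, to get the barrier in the conductor-like model of toluene, add 1.4 kcal/mol to the one in the gas phase; the margin on that is 0.4 kcal/mol, the farthest that the span runs from its median; the margin takes up the spread of the shift: how near a continuum model comes to a real solvent is another matter. Carried out on this step, the rule gives 16.0 kcal/mol plus 1.4 kcal/mol, that is 17.4 kcal/mol, beside 17.6 kcal/mol computed in the conductor-like model of toluene, so that 0.2 kcal/mol lies between the two, inside the margin; the barrier in the gas phase, left as it is, lies 1.6 kcal/mol from the value computed in the conductor-like model of toluene. With the geometries unchanged, a better level, ωB97M-V/def2-TZVP, gives this step a gas-phase barrier of 25.0 kcal/mol.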